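Which bonds have to be made and which broken is read from the reaction as drawn: `Fc1ccc([N:6]=[N+:7]=[N-:5])cc1.C[C:8]1=[CH:2]C1>>C[C@:8]12C[C@H:2]1[N:5]=[N:7][N:6]2c1ccc(F)cc1`. The step drawn here, read from left to right, is a 1,3-dipolar cycloaddition of an azide to an alkene.

What has to be made? Two bonds form, N6-C8 and N5-C2. N6 is the azide nitrogen that carries the aromatic ring, N5 is the terminal azide nitrogen, and N7 stands between them. C8 and C2 are the two carbons of the alkene.

What has to be broken? No bond breaks outright. No atom leaves, and the product holds every atom of both reactants.

Which bonds change in the drawing without being lost? N6-N7 drops to a single bond: it is drawn double in the azide and single in the product. C8-C2 drops to a single bond as well: it is the one double bond of the cyclopropene. N5-N7 is drawn as a double bond in the azide and again in the product. The azide is drawn with a formal positive charge on N7 and a formal negative charge on N5, and the product is drawn with no formal charges.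

What sits on the reacting atoms? N6 bears a benzene ring with a fluorine para to N6, while N5 and N7 bear no group. The alkene is a cyclopropene with one methyl group. C8 carries that methyl group and has no hydrogen; C2 carries one hydrogen. Each of the two is also bonded to the same methylene carbon, and the three carbons make up a three-membered ring, which is still there in the product.

What does the product look like around these atoms? C8 has four neighbours: the methyl carbon, the methylene carbon, C2 and N6. C2 has the methylene carbon, C8, N5 and its hydrogen. The chain N6, N7, N5 now bridges C8 and C2, and N6 keeps its aromatic ring.

Which atoms meet at the saddle point? There the reacting atoms N5, N6, N7, C2 and C8 form a ring of five atoms. How far have N6-C8 and N5-C2 come at that point?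

A bond's progress is the share made of its change in Wiberg bond order from end to end of the path; the energies, electronic, in the gas phase, at B3LYP-D3(BJ)/def2-SVP, count from the complex of the two partners. 15.4 kcal/mol is the barrier, -44.8 kcal/mol the reaction energy. The saddle point has N6-C8 at 2.30 Å (bond order 0.22) and N5-C2 at 2.19 Å (bond order 0.29). The 434 steps of its class, computed alike, have a median of 35% for how far the two forming bonds have come at the saddle point, and eight of ten lie between 26% and 39%; here it is 25% on the mean: this step lies at the lower edge of that span, within a point of its end. Of these steps the half with a reaction energy of -21.0 kcal/mol or under has its saddle points at a median of 34%, the other half at 37%: in this class the bonds have come less far at the saddle points of the more downhill steps; this step is of the more downhill half. Its class beside two others computed alike, in the order of their median reaction energies; each gives that median and the median of how far the bonds have come at the saddle points: a Curtius rearrangement, 165 steps: -47.7 kcal/mol, 35%; this step's class, 434 steps: -21.0 kcal/mol, 35%; a [1,5]-sigmatropic shift of a silyl group around a cyclopentadiene ring, 152 steps: +1.4 kcal/mol, 51%. Eight of ten or more of the steps of this step's class keep within 9 points of its median; allow for as much on a next step of the class; less far the more downhill that next step is. At the more reliable ωB97M-V/def2-TZVP the median reaction energy for the Curtius rearrangement would be about -56 kcal/mol in place of -47.7 kcal/mol.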